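`C/[C:4]([CH3:2])=[CH:5]/[N-:6][N+:1]#[C:10]C1OCCO1`

I start with the bonds that have to change. H2-C10 has to form and H2-C2 has to break, and the step as drawn is `C/[C:4]([CH3:2])=[CH:5]/[N-:6][N+:1]#[C:10]C1OCCO1>>C[C:4](=[CH2:2])/[CH:5]=[N:6]\[N:1]=[CH:10]\C1OCCO1`. The step drawn here, read from left to right, is a [1,6] shift of hydrogen from a methyl group, cis to the dipole on the far carbon of the vinyl group, to the nitrile carbon of an N-vinyl nitrile imine, giving an azine. This shift is one of two rival steps of this nitrile imine, and this calculation does not show it to beat the other, ring closure to a 4H-pyrazole.

Now I read the left side, atom by atom. C2 is a methyl carbon on C4, and H2 is one of its hydrogens. C4 carries a second methyl group and is double-bonded to C5. C5 bears one hydrogen and is bonded to N6, which has the formal negative charge. N6 is bonded to N1, which has the formal positive charge. N1 is triply bonded to C10. C10 bears a ring. That ring has five atoms, two of them oxygen.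

Now the right side. The former H2 is bonded to C10. C2-C4 rises to a double bond. C4-C5 drops to a single bond. C5-N6 rises to a double bond. N1-C10 is triple on the left and double on the right. Both formal charges are gone. The atoms C2, C4, C5, N6, N1 and C10 make a chain of six, so H2 has to travel from one end of that chain to the other. I commit to that reading. Two things stay open for me: where the transition state lies, and how high the step stands.

I fix my terms now. What follows is electronic energy at B3LYP-D3(BJ)/def2-SVP in the gas phase, with each barrier counted from the minimum at the reactant end of the path, wherever nothing else is named. The bond orders are of Wiberg's kind, in the IAO basis and the charges are IAO charges. The path runs in one stage.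

I look at H2-C10 and H2-C2. The point at 5% of the stretch of the path in which the bonds change has an electronic energy at B3LYP-D3(BJ)/def2-SVP in the gas phase of 10.4 kcal/mol above the minimum at the reactant end of the path, with 2.00 Å for H2-C10 (bond order 0.05), 1.11 Å for H2-C2 (0.89).

Where does the transition state lie? The transition state comes at 54% of the stretch of the path in which the bonds change.

What do H2-C10 and H2-C2 look like there? The point at 54% of the stretch of the path in which the bonds change has an electronic energy at B3LYP-D3(BJ)/def2-SVP in the gas phase of 22.3 kcal/mol above the minimum at the reactant end of the path, with 1.36 Å for H2-C10 (bond order 0.45), 1.35 Å for H2-C2 (0.48). At the transition state, H2-C2 and H2-C10 are about equally far along.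

How far has the change in bond order come at this saddle? The two forming and breaking bonds have made 49% of their change in bond order at the transition state, on average: by that measure (under 40% early, over 60% late) it is central; where it lies on the way, in per cent of the stretch, is another measure.

How high is the step? The step has a barrier that comes to 22.3 kcal/mol above the minimum at the reactant end of the path, in electronic energy at B3LYP-D3(BJ)/def2-SVP in the gas phase. Beside it stands a barrier that comes to 23.0 kcal/mol above the minimum at the reactant end of the path, in electronic energy at ωB97M-V/def2-TZVP//B3LYP-D3(BJ)/def2-SVP in the gas phase.

Then I check H2-C10 and H2-C2 once more. The point at 96% of the stretch of the path in which the bonds change has an electronic energy at B3LYP-D3(BJ)/def2-SVP in the gas phase of 8.1 kcal/mol above the minimum at the reactant end of the path, with 1.10 Å for H2-C10 (bond order 0.86), 2.00 Å for H2-C2 (0.05). From the point at 96% of that stretch the energy has 29.5 kcal/mol yet to fall to the minimum at the product end of the path. The calculation gives a reaction energy that comes to -21.4 kcal/mol between the minima at the two ends of the path, in electronic energy at B3LYP-D3(BJ)/def2-SVP in the gas phase.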